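How high is the barrier for this step? Look at the drawing first: `[Pd+:2]([c:3]1c2NCCN(c2nc(N)n1)Cc1ncc(c(OC)c1C)C)(<-[P:4](C(C)C)(C(C)C)C(C)C)<-[OH:5][B-:1](O)(O)[c:6]1cccs1>>[Pd:2](<-[P:4](C(C)C)(C(C)C)C(C)C)([c:3]1nc(N)nc2N(CCNc12)Cc1ncc(C)c(OC)c1C)([c:6]1cccs1)<-[OH:5][B:1](O)O`

The step is an aryl transfer from boron to palladium (a transmetalation). On palladium sit C3 of a pyrimidine ring, fused to a saturated ring whose nitrogen carries a substituted pyridylmethyl group, and the hydroxyl oxygen O5 of a borate. On boron sit O5, further hydroxyl groups and C6 of a thienyl ring. Behind structures and energies stands a neural network potential named OrbMol v2. Pd2 carries triisopropylphosphine through P4. C6 already touches Pd2 at the start, though the drawing shows no bond between the two. Over the step, Pd2-C6 forms and C6-B1 breaks.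

The forecaster, who saw only the drawing, took palladium for a cationic square-plane centre with C3 opposite O5 and P4 opposite C6, and B1 for a tetrahedral borate tethered through O5. It reasoned that the contact between C6 and Pd2 had already paid for much of the pre-organisation, and that the electron-rich thiophene ring made C6 a good nucleophile. The step looked to it like a short slide, with C6 going from bridging to fully bound while B1 flattened toward a trigonal boric acid. The strain of the small ring of palladium, oxygen, boron and carbon, together with the strong hold of the phosphine on the site opposite, kept it from calling the step barrierless, and it settled on a modest barrier. It counted the quenching of charge separation between cationic palladium and anionic boron as strongly favourable in the gas phase, and it welcomed the trade of a carbon to boron bond for a palladium to carbon bond, set against a neutral boric acid held only weakly through O5 and a thienyl ending up opposite the phosphine. It placed the saddle point fairly early to middle, with C6-B1 stretched only partway and the forming bond still well longer than its final value.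

The potential imitates ωB97M-V in def2-TZVPD. Here is what it gives for your question. Counting starts at the starting minimum, in gas-phase electronic energy, save where noted. The calculation gives a saddle point 7.4 kcal/mol above the start in electronic energy. The path began from one initial conformer. The guess of 9.0 kcal/mol for the barrier in electronic energy turned out 1.6 kcal/mol too high. Beside it stands 6.5 kcal/mol as the free energy of activation at 298 K (Grimme's treatment of low modes). The profile also holds 16.9 kcal/mol in electronic energy for the reverse step. Counted from the start, the final form is 9.5 kcal/mol lower in electronic energy. The free energy of the step at 298 K comes to -10.5 kcal/mol. On end minus start in electronic energy the forecaster offered -12.0 kcal/mol, which is 2.5 kcal/mol too low.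

Now turn to the geometry. Around Pd2, C6 faces P4 and O5 faces C3 in the transition structure. Pd2-C6 runs from 2.30 Å through 2.11 Å at the transition state to 2.05 Å. The guess of 2.28 Å for the forming bond at the transition state lay 0.17 Å too long. C6-B1 moves from 1.66 Å in the first minimum to 2.04 Å at the saddle. On the breaking bond at the transition state the forecaster offered 1.85 Å, which is 0.19 Å too short. At the transition state the total of the angles between the oxygens at B1 comes to 345°; it is 330° in the first minimum and 360° in the second minimum. B1-O5 moves from 1.54 Å through 1.47 Å in the transition state to 1.40 Å. Pd2-C3 goes from 1.95 Å in the first minimum to 1.96 Å at the saddle point and to 1.97 Å in the second minimum. Pd2-P4 goes from 2.27 Å in the first minimum to 2.34 Å in the transition structure and to 2.38 Å in the second minimum. Pd2-O5 runs from 2.18 Å in the first minimum to 2.19 Å in the transition structure. No further arrangement of the groups round palladium was computed.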